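`O=C1CC[N+:9](=[CH2:5])[N-:4]1.CN(C)[CH:1]=[CH2:7]`

C5-C1, N4-C7, C5-N9 and C1-C7 are the bonds to look at in the reaction as drawn: `O=C1CC[N+:9](=[CH2:5])[N-:4]1.CN(C)[CH:1]=[CH2:7]>>CN(C)[C@@H:1]1[CH2:5][N:9]2CCC(=O)[N:4]2[CH2:7]1`. The step drawn here, read from left to right, is a 1,3-dipolar cycloaddition of an azomethine imine to an alkene.

What are the two reactants? One is a five-membered ring of N9, N4, a carbonyl carbon and two methylene carbons. N9 carries the formal positive charge and a double bond to the outer methylene carbon C5. N4, its neighbour in the ring, carries the formal negative charge and is bonded to the carbonyl carbon. The other reactant is an alkene: C1 bears a dimethylamino group and one hydrogen, and C7 is a methylene end.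

Which bonds are new on the product side? C5-C1 forms, and N4-C7 forms.

Which bonds are gone? The two double bonds: C5-N9 drops to a single bond, and C1-C7 drops to a single bond.

What is the product? It is a neutral bicycle, and the formal charges on N9 and N4 are gone. Its new ring has five members and shares both nitrogens with the old ring. C1 now bears the dimethylamino group, one hydrogen, C5 and C7, and it is drawn as a stereocentre.

Both levels are run on one set of geometries, from B3LYP-D3(BJ)/def2-SVP; each reaction energy is taken between the separate, relaxed molecules of the two sides; the energies are electronic, in the gas phase. For this step the calculation gives a reaction energy of -35.5 kcal/mol at M06-2X/def2-TZVP and of -38.7 kcal/mol at ωB97M-V/def2-TZVP; that is a shift of -3.2 kcal/mol. Over 238 counted steps of this class, the shift has a median of -2.9 kcal/mol, eight of ten from -3.4 kcal/mol to -2.3 kcal/mol; this step is among those counted and lies inside that span. For a further step in this class, the reaction energy at ωB97M-V/def2-TZVP is estimated as the one at M06-2X/def2-TZVP less 2.9 kcal/mol, give or take 0.6 kcal/mol, that span's farthest reach from its median; what the margin covers is the shift's spread among the counted steps, not the error of either level. Worked on this step, -35.5 kcal/mol less 2.9 kcal/mol makes -38.4 kcal/mol; the calculation at ωB97M-V/def2-TZVP has -38.7 kcal/mol; the two values lie 0.3 kcal/mol apart, inside the margin.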